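Start at the reactant end of the path, and take on trust only what is drawn: `C[C:9](C)=[O+:8][O-:3].Fc1cccc(C[NH2:4])c1>>C[C:9](C)([O:8][OH:3])[NH:4]Cc1cccc(F)c1`.

The step drawn here, read from left to right, is an addition of an N-H bond across a carbonyl oxide.

Read the left side atom by atom. In the carbonyl oxide, C9 carries two methyl groups and is doubly bonded to O8. O8 bears a formal positive charge and is singly bonded to O3, which bears a formal negative charge. The other molecule is an amine: N4 carries H4, a second hydrogen and a methylene link to a benzene ring, with fluorine meta to that link.

Now the right side. C9 still holds both methyl groups, and it is bonded to O8 and to N4. O8 is singly bonded to O3, and O3 now carries the former H4. Neither O8 nor O3 bears a formal charge on this side.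

Count the changes against the drawing. Two bonds form, C9-N4 and O3-H4. One bond breaks, N4-H4. C9-O8 drops to a single bond. The drawing leaves the sequence open, and the heights too. For those the calculation has to speak.

Unless something else is named, an energy here is an electronic energy at B3LYP-D3(BJ)/def2-SVP in the gas phase and a barrier is counted from the complex of the two partners. The bond orders are of Wiberg's kind, in the IAO basis and the charges are IAO charges.

Take C9 and N4, and O3 and H4: how far apart do they stand at the opening of the stretch in which the bonds change? 2% of the way along the stretch of the path in which the bonds change, the electronic energy at B3LYP-D3(BJ)/def2-SVP in the gas phase lies 3.9 kcal/mol above the complex of the two partners; C9-N4 measures 2.35 Å (bond order 0.15), O3-H4 measures 2.02 Å (0.06), N4-H4 measures 1.03 Å (0.86).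

How high is the pass, then? In the calculation the climb comes out as a barrier of 4.8 kcal/mol at B3LYP-D3(BJ)/def2-SVP in the gas phase, in electronic energy, above the complex of the two partners. Beside it stands a barrier of 3.9 kcal/mol at ωB97M-V/def2-TZVP//B3LYP-D3(BJ)/def2-SVP in the gas phase, in electronic energy, above the complex of the two partners.

A height alone says nothing of place. Where does the transition state lie? The transition state lies at 27% of the stretch of the path in which the bonds change. Does that count as early or late when judged by the bonds themselves? Early or late is judged here by the bond orders: on average the three forming and breaking bonds have come 15% of their way at the transition state (early under 40%, late over 60%), which makes it early; the place on the way, in per cent of the stretch, is a second measure.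

Which has come further there, C9-N4 or O3-H4? C9-N4 is further along than O3-H4 at the transition state. And N4-H4 against C9-N4? At the transition state, N4-H4 is less advanced than C9-N4. And N4-H4 against O3-H4? N4-H4 and O3-H4 are about equally far along at the transition state.

One place on the path is a single witness. Do the bonds change together or one after the other along the whole path? Along the path C9-N4 changes before O3-H4, and along the path O3-H4 and N4-H4 change together. Along the path the bonds change in one stage.

At what point of the stretch has C9-N4 made half of its change, and at what point O3-H4? C9-N4 has made half of its change by 47% of the stretch of the path in which the bonds change, and O3-H4 has made half of its change by 73% of that stretch.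

And H4 itself: how far does it stand from N4 and from O3 at the closing point of the stretch, and what of C9 and N4? 99% of the way along the stretch of the path in which the bonds change, the electronic energy at B3LYP-D3(BJ)/def2-SVP in the gas phase lies 24.0 kcal/mol below the complex of the two partners; C9-N4 measures 1.50 Å (bond order 0.96), O3-H4 measures 1.00 Å (0.74), N4-H4 measures 1.73 Å (0.14). At 99% of that stretch the path is not yet at its end: the energy there lies 4.7 kcal/mol above the minimum at the product end of the path. The calculation gives a -28.7 kcal/mol reaction energy at B3LYP-D3(BJ)/def2-SVP in the gas phase, in electronic energy, between the minima at the two ends of the path.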